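Reading the drawing first: `COC(=O)[C:3]1=[CH:10][C@H:7]2[C:11](=O)[O:4][C@@H:2]1[C:1](C)=[C:8]2OC>>COC(=O)[c:3]1[cH:10][cH:7][c:8](OC)[c:1](C)[cH:2]1.O=[C:11]=[O:4]`.

On the left, C7 carries the lactone carbonyl carbon C11 and stands between C8, which bears the methoxy group, and C10. C2 carries the ring oxygen O4 and stands between C3, which bears the methyl ester, and C1, which bears the methyl group. C1 and C8 are joined by a double bond, and so are C3 and C10. The six carbons C1, C2, C3, C10, C7 and C8 make a ring, and C11 with O4 bridges it from C7 to C2. On the right, the same six carbons form a benzene ring, with the ester on C3, the methyl on C1 and the methoxy on C8. Two bonds break, C7-C11 and C2-O4, and C11 leaves with O4 as carbon dioxide.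

As drawn, from left to right, this step is a retro-Diels-Alder loss of carbon dioxide from the bicyclic adduct of a 2-pyrone and an alkyne.

The forecaster reasoned that the gain from forming the arene would make the step strongly downhill, so the transition state should be early. The forecaster judged C2-O4 the weaker of the two bonds, and it expected the methoxy group on C8 to stabilize positive character on C2. Breaking C7-C11 was thought to offer weaker stabilization. The forecaster concluded that C2-O4 should lengthen first and that C7-C11 should follow. The forecaster pictured a single transition state and a single stage, with no intermediate. The forecaster reasoned that carbon dioxide loss from bridged lactones should need moderate heating, and it expected the methoxy and ester groups to ease the barrier.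

Now the path. What follows is electronic energy at B3LYP-D3(BJ)/def2-SVP in the gas phase wherever nothing else is named, with each barrier counted from the minimum at the reactant end of the path. The charges are IAO charges and the bond orders are of Wiberg's kind, in the IAO basis.

Where does the transition state lie? The transition state lies at 32% of the stretch of the path in which the bonds change. The atoms to watch there are C7, C11, C2 and O4: 32% into the stretch of the path in which the bonds change, the electronic energy at B3LYP-D3(BJ)/def2-SVP in the gas phase stands at 10.9 kcal/mol above the minimum at the reactant end of the path; C7-C11 is 1.70 Å long (bond order 0.70), C2-O4 is 1.91 Å long (0.46).

How high is the climb? The calculation gives a 15.0 kcal/mol barrier in electronic energy above the minimum at the reactant end of the path at ωB97M-V/def2-TZVP//B3LYP-D3(BJ)/def2-SVP in the gas phase. Beside it stands a 10.9 kcal/mol barrier in electronic energy above the minimum at the reactant end of the path at B3LYP-D3(BJ)/def2-SVP in the gas phase. The blind forecast of 27.0 kcal/mol for the barrier in electronic energy above the minimum at the reactant end of the path at B3LYP-D3(BJ)/def2-SVP in the gas phase was 16.1 kcal/mol too high.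

The blind forecast that the transition state would be early holds: judged by how far the bond changes have come at the transition state, 34% on average (under 40% early, over 60% late), the transition state is early; the per cent of the stretch says where it lies on the way, which is another measure.

Do C2-O4 and C7-C11 change together or one after the other? The blind forecast that C2-O4 would change before C7-C11 along the path holds: along the path C2-O4 changes before C7-C11. C2-O4 reaches half of its change at 33% of the stretch of the path in which the bonds change, while C7-C11 reaches half of its change at 53% of that stretch.

How many stages does the path have? The blind forecast that the path would run in one stage holds: the path has a single stage.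

Now C7-C11 and C2-O4 once more: 95% into the stretch of the path in which the bonds change, the electronic energy at B3LYP-D3(BJ)/def2-SVP in the gas phase stands at 26.6 kcal/mol below the minimum at the reactant end of the path; C7-C11 is 2.34 Å long (bond order 0.10), C2-O4 is 2.40 Å long (0.02).

At 95% of that stretch the path is not yet at its end: the energy there lies 28.8 kcal/mol above the minimum at the product end of the path. The step closes with a -55.4 kcal/mol reaction energy in electronic energy between the minima at the two ends of the path at B3LYP-D3(BJ)/def2-SVP in the gas phase.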